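The forecaster could see the two drawn molecules, the list of bonds that change, and the method to be used; it could see no energy, no length and no bond order. Partner A is `C[CH2:8]O`, which bears H8 and C8, and partner B is `[H]/[N:9]=[CH:4]/[N:5]=[C:3]=C`, which bears C3, C4, N5 and N9. The whole change reads `C[CH2:8]O.[H]/[N:9]=[CH:4]/[N:5]=[C:3]=C>>C=[C:3](/[N:5]=[CH:4]\[NH2:9])[CH:8](C)O`. Read off the drawings, H8 sits on C8, the carbon that also bears the hydroxyl group and a methyl group. In partner B, C3 is the central carbon of a cumulated unit, joined to a terminal methylene carbon on one side and to N5 on the other, and the chain runs on through C4 to N9, which bears one hydrogen. In the product `C=[C:3](/[N:5]=[CH:4]\[NH2:9])[CH:8](C)O` the bond C8-C3 forms, the bond N9-H8 forms, and the bond C8-H8 breaks. The atoms C8, H8, N9, C4, N5 and C3 close a ring of six at the transition state.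

From this ring the forecaster reasoned that the hydrogen and the carbon would be handed over to the two ends of the chain in a single cyclic event. The forecaster thought that the hydroxyl group on C8 should ease the departure of H8. It reasoned that C3 would be the natural site of attack and that N9 would be basic enough to take the hydrogen. Against this help the forecaster argued that a bond from a saturated carbon to hydrogen should resist cleavage by a neutral closed-shell partner. It reasoned that the ring would also have to bring that saturated carbon close to C3, so the forecaster expected a barrier that is not small. For the geometry, the forecaster pictured a forming carbon-carbon bond that would still be long and a breaking bond to hydrogen that would be clearly stretched. The forecaster concluded that making and breaking would both be partly advanced, and that the transition state should therefore be central.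

The geometry of the saddle point comes before any energy. At the start of the path the optimised structure has C8-H8 measuring 1.11 Å at the reactant end of the path. At the saddle point the same bond appears as C8-H8 measuring 1.36 Å at the transition state. The forecast of 1.38 Å for C8-H8 was 0.02 Å too long, which counts as a hit. The hydrogen in flight is found with N9-H8 measuring 1.34 Å, a contact that ends as N9-H8 measuring 1.02 Å at the product end of the path. The carbon-carbon contact is the remaining side of the ring, and the calculation locates C8-C3 measuring 2.25 Å at the transition state. On this distance, the forecast of 2.15 Å for C8-C3 was 0.10 Å too short, which counts as a hit. When the path has run out, the structure shows C8-C3 measuring 1.53 Å at the product end of the path.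

How far each bond has come is a matter of bond orders, and for these the bond orders are of Wiberg's kind, in the IAO basis and the charges are IAO charges, at B3LYP-D3(BJ)/def2-SVP. For the bond that forms between the carbons, C8-C3 stands at 32% of its change in bond order at the transition state. For the two bonds to the hydrogen, N9-H8 stands at 50% of its change in bond order, and C8-H8 stands at 54% of its change in bond order. In the mean, on average the three forming and breaking bonds stand at 46% of their change in bond order. The analysis also yields a synchronicity of 0.86 at the transition state, and the path runs in one stage. As to where the saddle point lies along the way, the blind forecast that the transition state would be central holds: the transition state is central.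

The energies remain, and for them the level is ωB97M-V/def2-TZVP//B3LYP-D3(BJ)/def2-SVP in the gas phase and the energies are given in electronic energy, unless something else is named; a barrier is counted from the complex of the two partners. The two ends of the path are separated by a reaction energy of -29.7 kcal/mol in electronic energy between the minima at the two ends of the path at ωB97M-V/def2-TZVP//B3LYP-D3(BJ)/def2-SVP in the gas phase. A split of the energy between the partners is available from the separated molecules: the 28.2 kcal/mol of electronic energy to distort partner A, the 24.5 kcal/mol of electronic energy to distort partner B and the electronic interaction energy of -19.2 kcal/mol between them add up to the barrier of 33.5 kcal/mol in electronic energy above the separated molecules at B3LYP-D3(BJ)/def2-SVP in the gas phase. Counted from the complex, the climb to the saddle point is a barrier of 49.5 kcal/mol in electronic energy above the complex of the two partners at M06-2X/def2-TZVP//B3LYP-D3(BJ)/def2-SVP in the gas phase. The reference method gives a barrier of 50.2 kcal/mol in electronic energy above the complex of the two partners at ωB97M-V/def2-TZVP//B3LYP-D3(BJ)/def2-SVP in the gas phase. Regarding this height, the blind forecast of 33.0 kcal/mol for the barrier in electronic energy above the complex of the two partners at ωB97M-V/def2-TZVP//B3LYP-D3(BJ)/def2-SVP in the gas phase was 17.2 kcal/mol too low.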